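`Cl/[CH:1]=[CH:3]/[CH:6]=[CH2:7].CC(C)[CH:5]=[O:8]`

Two bonds have to be made: C7-C5 forms and C1-O8 forms. Nothing is cleaved outright. Within `Cl/[CH:1]=[CH:3]/[CH:6]=[CH2:7]` the bonds C7-C6 and C3-C1 each drop to a single bond, while C6-C3 rises to a double bond. In `CC(C)[CH:5]=[O:8]` the bond C5-O8 drops to a single bond. The outcome is `CC(C)[C@H:5]1[CH2:7][CH:6]=[CH:3][C@H:1](Cl)[O:8]1`, and at the saddle point the reacting atoms form a ring of six, in the exo arrangement.

How high is the climb to that saddle point, and how does the answer depend on the way it is quoted? A convention comes before any value: barriers are counted from the separated molecules; unless something else is named they are given in electronic energy, in the gas phase, at ωB97M-V/def2-TZVP//B3LYP-D3(BJ)/def2-SVP.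

What is the bare value under that convention? The computed result is a 26.5 kcal/mol barrier in electronic energy above the separated molecules at ωB97M-V/def2-TZVP//B3LYP-D3(BJ)/def2-SVP in the gas phase.

What does the vibrational ground state add? With it the saddle point stands at a 28.7 kcal/mol barrier in electronic energy with zero-point energy above the separated molecules at ωB97M-V/def2-TZVP//B3LYP-D3(BJ)/def2-SVP in the gas phase.

What comes next on the ladder? The enthalpy of activation is the difference in heat content between the saddle point and the starting molecules, thermal terms included. For this step it amounts to a 27.6 kcal/mol barrier in enthalpy above the separated molecules at ωB97M-V/def2-TZVP//B3LYP-D3(BJ)/def2-SVP in the gas phase.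

How does the free energy look? The harmonic treatment yields a 42.0 kcal/mol barrier in free energy (harmonic, 1 atm) above the separated molecules at ωB97M-V/def2-TZVP//B3LYP-D3(BJ)/def2-SVP in the gas phase. In terms of the shift, going from electronic energy to free energy (harmonic, 1 atm) at B3LYP-D3(BJ)/def2-SVP in the gas phase raises the barrier, counted from the separated molecules, by 15.5 kcal/mol.

Does the handling of the soft vibrations matter? Treated the other way, they lead to a 42.6 kcal/mol barrier in free energy (low modes after Grimme, 1 atm) above the separated molecules at ωB97M-V/def2-TZVP//B3LYP-D3(BJ)/def2-SVP in the gas phase.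

What do other levels make of the same geometries? Side by side, the barrier in electronic energy above the separated molecules in the gas phase, always with the saddle point and the minima on both sides as optimised at B3LYP-D3(BJ)/def2-SVP, comes to 21.9 kcal/mol at B3LYP-D3(BJ)/def2-SVP, 26.8 kcal/mol at M06-2X/def2-TZVP, 19.9 kcal/mol at PBE0-D3(BJ)/def2-SVP and 26.5 kcal/mol at ωB97M-V/def2-TZVP. Against the geometry's own level, going from B3LYP-D3(BJ)/def2-SVP to M06-2X/def2-TZVP//B3LYP-D3(BJ)/def2-SVP, in electronic energy in the gas phase, raises the barrier, counted from the separated molecules, by 4.9 kcal/mol. Likewise, going from B3LYP-D3(BJ)/def2-SVP to PBE0-D3(BJ)/def2-SVP//B3LYP-D3(BJ)/def2-SVP, in electronic energy in the gas phase, lowers the barrier, counted from the separated molecules, by 2.0 kcal/mol.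

What does a surrounding medium do? For the one solvent, going from the gas phase to a conductor-like polarizable continuum model of acetonitrile at B3LYP-D3(BJ)/def2-SVP, in electronic energy, raises the barrier, counted from the separated molecules, by 1.1 kcal/mol, and going from the gas phase to the SMD (solvation model based on density) continuum model of acetonitrile at B3LYP-D3(BJ)/def2-SVP, in electronic energy, moves the barrier, counted from the separated molecules, by 0.7 kcal/mol, which counts as about the same. For the other, going from the gas phase to the SMD (solvation model based on density) continuum model of toluene at B3LYP-D3(BJ)/def2-SVP, in electronic energy, moves the barrier, counted from the separated molecules, by 0.7 kcal/mol, which counts as about the same.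

Which value remains once the standard state is changed? The harmonic result then becomes a 40.1 kcal/mol barrier in free energy (harmonic, 1 M) above the separated molecules at ωB97M-V/def2-TZVP//B3LYP-D3(BJ)/def2-SVP in the gas phase.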